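Which bonds change in the step `CC(=O)[N-:5][N+:8](C)=[CH2:2].C1CC1[C:7]#[CH:6]>>CC(=O)[N:5]1[N:8](C)[CH2:2][C:7](C2CC2)=[CH:6]1`, and how far does its computed barrier depend on the kind of calculation? In `CC(=O)[N-:5][N+:8](C)=[CH2:2]`, an acetyl group sits on N5, which carries the formal negative charge, and a methyl group sits on N8, which carries the formal positive charge and is double-bonded to the methylene end C2. In `C1CC1[C:7]#[CH:6]`, a cyclopropyl group sits on the alkyne carbon C7, and the other alkyne carbon, C6, bears one hydrogen. The step drawn here, read from left to right, is a 1,3-dipolar cycloaddition of an azomethine imine to an alkyne. N5 and N8 are bonded to each other, so N5, N8 and C2 form a chain of three atoms with N5 and C2 as its ends. Two bonds form: C2-C7 joins the methylene end to the carbon with the cyclopropyl group, and N5-C6 joins the acetyl-bearing nitrogen to the carbon with the hydrogen. C2-N8 drops to a single bond, and C7-C6, drawn triple in the alkyne, is drawn double in the product. New in `CC(=O)[N:5]1[N:8](C)[CH2:2][C:7](C2CC2)=[CH:6]1` is a neutral five-membered ring with two adjacent nitrogens and one carbon-carbon double bond. Geometries from B3LYP-D3(BJ)/def2-SVP; on them electronic energies in the gas phase, barriers from the separated molecules. At B3LYP/def2-SVP this step's barrier is 16.7 kcal/mol, at B3LYP-D3(BJ)/def2-SVP 9.3 kcal/mol: a move by -7.4 kcal/mol. The class's own record, 54 steps computed alike: a median move of -7.6 kcal/mol, eight of ten from -9.3 kcal/mol to -6.8 kcal/mol: this step lies inside that span. The barrier at B3LYP-D3(BJ)/def2-SVP of a next step computed alike is estimated by its barrier at B3LYP/def2-SVP with the class's median added, give or take 1.7 kcal/mol: the sum lay that near in eight of ten or more of the steps counted. With nothing added this step's barriers at B3LYP/def2-SVP and at B3LYP-D3(BJ)/def2-SVP lie 7.4 kcal/mol apart; adding the median gives 9.1 kcal/mol and leaves 0.2 kcal/mol: within the allowance. The 54 steps counted include this step.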